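A: The forecaster's first thought on seeing `C[NH:8][CH:5](C)/[N:4]=[CH:6]\[CH:2]=[CH2:3]` and `C[NH:8][CH:2]1[CH2:3][CH:6]1/[N:4]=[CH:5]\C` was of a cyclic shift of electrons. It pictured the lone pair on N8 reaching for C2 while the terminal carbon C3 would close onto C6.

B: Let me read the drawings for myself. N8 carries a methyl group and sits on C5, which also bears a methyl group and N4. In the product N8 stands on C2, and C2, C3 and C6 make a three-membered ring. What happens to the double bonds?

A: As drawn, C2-C3 drops to a single bond, C6-N4 drops to a single bond, and C5-N4 rises to a double bond. C5-N8 breaks. N8-C2 and C6-C3 are the new bonds.

B: What did the forecaster make of the geometry?

A: The forecaster thought the geometry awkward. N8 would have to reach across from C5 to C2 while C3 would have to turn back toward C6. It reasoned that the conjugated chain would be forced out of its flat arrangement.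

B: And the look of the saddle point?

A: The forecaster reasoned that the reactant should be the more stable side, since the product would give up conjugation for a small ring. From that it inferred that the saddle point should come late. The forecaster expected both new bonds to be advanced and the old bond to be stretched.

B: Which lengths did it commit to?

A: Two. The forecaster judged that the orbitals of C3 and C6 would be poorly aligned, so it expected C6-C3 to be the longest forming contact. It also expected C5-N8 to be stretched clearly beyond a normal single bond. For the barrier the forecaster reasoned that a non-planar reorganisation of several bonds should cost a great deal.

B: Then the geometry. Where does the ring-closing carbon-carbon contact stand?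

A: The reacting atoms form a ring of six atoms at the saddle point, and the optimised structure has C6-C3 measuring 2.21 Å at the transition state, on the way to C6-C3 measuring 1.52 Å at the product end of the path. On that contact, the blind forecast of 2.20 Å for C6-C3 at the transition state is 0.01 Å shorter than the calculated value and counts as a hit.

B: And the bond that lets the nitrogen go?

A: The path sets out with C5-N8 measuring 1.46 Å at the reactant end of the path, and the saddle point shows C5-N8 measuring 2.08 Å at the transition state. The forecast of 2.05 Å for C5-N8 is 0.03 Å shorter than the calculated value and counts as a hit.

B: What about the nitrogen's new bond?

A: In the calculation, N8-C2 at the transition state, 1.50 Å, is shorter than C5-N8, 2.08 Å.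

B: How far have the bonds come, counted in bond order?

A: A convention before that: charges are IAO charges and bond orders are Wiberg bond orders in the IAO basis, at B3LYP-D3(BJ)/def2-SVP. With it, N8-C2 has made 90% of its change in bond order at the transition state, while C5-N8 has made 61% of its change in bond order. For the carbon-carbon closure, C6-C3 has made 40% of its change in bond order.

B: Is there a mean over the three?

A: Yes: on average the three forming and breaking bonds stand at 63% of their change in bond order. As to where the saddle point lies, the blind forecast that the transition state would be late holds: the saddle point is late.

B: Does the charge move anywhere?

A: At the terminal carbon the calculation finds C3 with a charge of -0.26 e at the reactant end of the path and C3 with a charge of -0.56 e at the transition state. The nitrogen goes from N8 with a charge of -0.40 e at the reactant end of the path to N8 with a charge of -0.26 e at the transition state.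

B: Are there stages along the way?

A: Computed along its whole length, the path runs in one stage, and along the path N8-C2 changes before C6-C3.

B: Now the energies. On what footing?

A: Throughout, energies are given in electronic energy at ωB97M-V/def2-TZVP//B3LYP-D3(BJ)/def2-SVP in the gas phase, unless something else is named, and a barrier is counted from the minimum at the reactant end of the path. Between the two ends there is a 9.5 kcal/mol reaction energy in electronic energy between the minima at the two ends of the path at ωB97M-V/def2-TZVP//B3LYP-D3(BJ)/def2-SVP in the gas phase.

B: How high is the climb?

A: The level of the geometry itself yields a barrier of 57.7 kcal/mol in electronic energy above the minimum at the reactant end of the path at B3LYP-D3(BJ)/def2-SVP in the gas phase. A second functional returns a barrier of 64.0 kcal/mol in electronic energy above the minimum at the reactant end of the path at M06-2X/def2-TZVP//B3LYP-D3(BJ)/def2-SVP in the gas phase. The reference for the text is a barrier of 64.0 kcal/mol in electronic energy above the minimum at the reactant end of the path at ωB97M-V/def2-TZVP//B3LYP-D3(BJ)/def2-SVP in the gas phase.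

B: And against that value?

A: For the height, the blind forecast of 46.0 kcal/mol for the barrier in electronic energy above the minimum at the reactant end of the path at ωB97M-V/def2-TZVP//B3LYP-D3(BJ)/def2-SVP in the gas phase lies 18.0 kcal/mol under the calculated value.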